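In `C/[N+:4]([O-:3])=[CH:5]/c1ccc(Cl)cc1.COC[C:2]#[CH:1]>>COC[C:2]1=[CH:1][O:3][N:4](C)[C@@H:5]1c1ccc(Cl)cc1`, C5 of the nitrone on the left carries one hydrogen and a para-chlorophenyl ring, and it is double-bonded to N4, which bears a methyl group and the formally negative O3. The alkyne partner has a terminal carbon C1 with its hydrogen, while C2 carries a methoxymethyl group. Read as drawn, two bonds form, C5-C2 and O3-C1, and C5-N4 drops to a single bond. The step drawn here, read from left to right, is a 1,3-dipolar cycloaddition of a nitrone to an alkyne. The product `COC[C:2]1=[CH:1][O:3][N:4](C)[C@@H:5]1c1ccc(Cl)cc1` holds a five-membered ring built from C1, C2, O3, N4 and C5, with the methoxymethyl group on C2 and the aryl ring on C5.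

From these structures one would expect an unactivated alkyne, with the methoxymethyl group acting as an alkyl substituent that carries a remote ether. The forecaster reasoned that conjugation of the para-chlorophenyl ring with the nitrone would stabilise the dipole and raise the barrier slightly. The forecaster concluded that these two features should set the height of the barrier. On the overall energy, the forecaster reasoned that two pi bonds would be traded for two sigma bonds. The forecaster argued that an alkyne should release more energy than an alkene because its weak second pi bond would be consumed and a stabilised double bond would remain in the ring. The step should therefore come out strongly downhill in electronic energy.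

In what comes next, unless something else is named, an energy here is an electronic energy at ωB97M-V/def2-TZVP on geometries from B3LYP-D3(BJ)/def2-SVP in the gas phase and a barrier is counted from the separated molecules. The calculation finds a barrier of 12.5 kcal/mol in electronic energy above the separated molecules at ωB97M-V/def2-TZVP//B3LYP-D3(BJ)/def2-SVP in the gas phase. The blind forecast of 22.0 kcal/mol for the barrier in electronic energy above the separated molecules at ωB97M-V/def2-TZVP//B3LYP-D3(BJ)/def2-SVP in the gas phase came out 9.5 kcal/mol too high.

That count starts from the separated molecules. The two partners also meet in a complex at the reactant end of the path, and from that minimum the count gives a barrier of 20.1 kcal/mol in electronic energy above the complex of the two partners at ωB97M-V/def2-TZVP//B3LYP-D3(BJ)/def2-SVP in the gas phase. The level that supplied the geometries has a gap of its own between the two zeros. There, counted from the complex of the two partners the barrier in electronic energy at B3LYP-D3(BJ)/def2-SVP in the gas phase is 9.8 kcal/mol higher than counted from the separated molecules. One caution: in a basis of this size each partner borrows the other's basis functions once the two are close, which lowers the complex and the transition state by a few kcal/mol against the separated molecules (basis-set superposition).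

Next comes the level of theory, with the geometries left untouched. With the saddle point and the minima on both sides kept as optimised at B3LYP-D3(BJ)/def2-SVP, the barrier in electronic energy above the separated molecules in the gas phase comes to 7.7 kcal/mol at B3LYP-D3(BJ)/def2-SVP, 7.2 kcal/mol at B3LYP-D3(BJ)/6-31G(d), 8.5 kcal/mol at M06-2X/6-31G(d), 9.7 kcal/mol at ωB97X-D/def2-SVP and 12.5 kcal/mol at ωB97M-V/def2-TZVP. With the functional kept and the basis changed, from B3LYP-D3(BJ)/def2-SVP to B3LYP-D3(BJ)/6-31G(d)//B3LYP-D3(BJ)/def2-SVP the barrier, counted from the separated molecules, moves by 0.5 kcal/mol: the two values count as about the same; both barriers are in electronic energy in the gas phase. Under a change of functional and basis, from B3LYP-D3(BJ)/def2-SVP to M06-2X/6-31G(d)//B3LYP-D3(BJ)/def2-SVP the barrier, counted from the separated molecules, moves by 0.8 kcal/mol: the two values count as about the same; both barriers are in electronic energy in the gas phase. Under a change of functional alone, from B3LYP-D3(BJ)/def2-SVP to ωB97X-D/def2-SVP//B3LYP-D3(BJ)/def2-SVP the barrier, counted from the separated molecules, rises by 2.0 kcal/mol; both barriers are in electronic energy in the gas phase.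

Continuum treatments of the medium come last. At B3LYP-D3(BJ)/def2-SVP, in electronic energy, a conductor-like polarizable continuum model of acetonitrile in place of the gas phase raises the barrier, counted from the separated molecules, by 4.4 kcal/mol. In the second model, at B3LYP-D3(BJ)/def2-SVP, in electronic energy, the SMD (solvation model based on density) continuum model of acetonitrile in place of the gas phase raises the barrier, counted from the separated molecules, by 4.4 kcal/mol. At B3LYP-D3(BJ)/def2-SVP, in electronic energy, a conductor-like polarizable continuum model of toluene in place of the gas phase raises the barrier, counted from the separated molecules, by 2.4 kcal/mol. Likewise, at B3LYP-D3(BJ)/def2-SVP, in electronic energy, the SMD (solvation model based on density) continuum model of toluene in place of the gas phase raises the barrier, counted from the separated molecules, by 2.9 kcal/mol.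

The step has a reaction energy that comes to -48.6 kcal/mol in electronic energy between the separate, relaxed molecules of the two sides at ωB97M-V/def2-TZVP//B3LYP-D3(BJ)/def2-SVP in the gas phase. The blind forecast of -38.0 kcal/mol for the reaction energy in electronic energy between the separate, relaxed molecules of the two sides at ωB97M-V/def2-TZVP//B3LYP-D3(BJ)/def2-SVP in the gas phase came out 10.6 kcal/mol too high. The path has a reaction energy that comes to -41.1 kcal/mol in electronic energy between the minima at the two ends of the path at ωB97M-V/def2-TZVP//B3LYP-D3(BJ)/def2-SVP in the gas phase. The optimisation delivers a reaction energy that comes to -37.7 kcal/mol in electronic energy between the minima at the two ends of the path at B3LYP-D3(BJ)/def2-SVP in the gas phase.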